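`N[C:9](=[O:6])[N:7](O)[C:2](N)=O`

Question: what does replacing the methyl group on N7 by a hydroxy group do to the shift of a carbamoyl group from nitrogen to oxygen, and what does each transition state look like?

Read the drawn structures to begin with. In the hydroxy member, `N[C:9](=[O:6])[N:7](O)[C:2](N)=O`, N7 carries two carbamoyl groups and the hydroxy group. In the methyl member, `C[N:7]([C:9](N)=[O:6])[C:2](N)=O`, the same nitrogen carries a methyl group and everything else is unchanged. The step is `N[C:9](=[O:6])[N:7](O)[C:2](N)=O>>N/[C:9]([O:6][C:2](N)=O)=[N:7]\O` for the one and `C[N:7]([C:9](N)=[O:6])[C:2](N)=O>>C/[N:7]=[C:9](\N)[O:6][C:2](N)=O` for the other. C2-O6 forms. N7-C2 breaks. N7-C9 rises to a double bond, and C9-O6 drops to a single bond. The atoms C2, O6, C9 and N7 close a ring of four atoms at the transition state. The varied group thus sits directly on an atom that gives up a bond.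

How high is each barrier? How far has each bond come at the saddle point? Where does each step end?

As a convention, energies are given in electronic energy at ωB97M-V/def2-TZVP//B3LYP-D3(BJ)/def2-SVP in the gas phase, unless something else is named, and a barrier is counted from the minimum at the reactant end of the path. The calculation gives that going from the methyl member to the hydroxy member lowers the barrier in electronic energy above the minimum at the reactant end of the path at ωB97M-V/def2-TZVP//B3LYP-D3(BJ)/def2-SVP in the gas phase by 14.0 kcal/mol, from 51.7 kcal/mol to 37.7 kcal/mol.

Now the transition states, for which the bond orders are of Wiberg's kind, in the IAO basis, at B3LYP-D3(BJ)/def2-SVP. The varied group stands on N7. The bond to ask about at this atom is N7-C2, and the calculation finds that the share of its change in bond order that N7-C2 has made at the transition state of the methyl member, 62%, and that at the transition state of the hydroxy member, 61%, are about the same. The other bond at the migrating carbon is C2-O6, where the share of its change in bond order that C2-O6 has made at the transition state of the methyl member, 53%, is larger than that at the transition state of the hydroxy member, 42%. For the two bonds as a pair, the mean share of their change in bond order that the two forming and breaking bonds have made at the transition state of the methyl member, 58%, is larger than that at the transition state of the hydroxy member, 51%. How evenly do the bonds change? By the calculation, the synchronicity at the transition state of the hydroxy member, 0.81, is smaller than that at the transition state of the methyl member, 0.92. As for the place along the path, the transition state is central in both members.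

Where does each step end? The calculation gives that the reaction energy in electronic energy between the minima at the two ends of the path at ωB97M-V/def2-TZVP//B3LYP-D3(BJ)/def2-SVP in the gas phase for the methyl member, 23.2 kcal/mol, is higher than that for the hydroxy member, 3.6 kcal/mol.

Which feature of the new bond goes along with the barrier in this pair? In this pair the lower barrier in electronic energy above the minimum at the reactant end of the path at ωB97M-V/def2-TZVP//B3LYP-D3(BJ)/def2-SVP in the gas phase goes with the smaller share of its change in bond order that C2-O6 has made at the transition state.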